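Start at the reactant end of the path, with nothing taken on trust but the drawing: `CN(C)C(=O)[C:4](=[CH2:3])[CH2:6][O:7][C:8](C(F)(F)F)=[NH:9]>>CN(C)C(=O)[C:4]([CH2:3][NH:9][C:8](C(F)(F)F)=[O:7])=[CH2:6]`. On the left of the arrow, C4 carries the dimethylamide group, stands in a double bond to the methylene end C3, and is joined by a single bond to C6. C6 is a methylene carbon bonded to O7. O7 is bonded to C8, and C8 bears the trifluoromethyl group and a double bond to N9, which carries one hydrogen. Nothing joins N9 to C3 yet. Read along the chain C3, C4, C6, O7, C8, N9 and there are six atoms, with C3 and N9 at its two ends.

Now check the right of the arrow, atom by atom. N9-C3 forms and O7-C6 breaks. C8-O7 rises to a double bond and N9-C8 drops to a single bond. C6-C4 rises to a double bond and C4-C3 drops to a single bond. The dimethylamide group stays on C4 and the trifluoromethyl group stays on C8. As drawn, from left to right, this step is a [3,3]-sigmatropic rearrangement of an allylic imidate to an amide (the Overman type). In the calculation the six reacting atoms lie in a chair at the transition state.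

Energies and distances have to come from the calculation. What follows is electronic energy at B3LYP-D3(BJ)/def2-SVP in the gas phase, with each barrier counted from the minimum at the reactant end of the path, wherever nothing else is named. Bond orders are Wiberg bond orders in the IAO basis and charges are IAO charges.

On the climb, how far is N9 from C3, and how long is O7-C6? 2% into the stretch of the path in which the bonds change, the electronic energy at B3LYP-D3(BJ)/def2-SVP in the gas phase stands at 17.4 kcal/mol above the minimum at the reactant end of the path; N9-C3 is 2.55 Å long (bond order 0.04), O7-C6 is 1.52 Å long (0.83).

How high is the barrier? The calculation gives a barrier that comes to 33.0 kcal/mol above the minimum at the reactant end of the path, in electronic energy at B3LYP-D3(BJ)/def2-SVP in the gas phase. Beside it stands a barrier that comes to 37.7 kcal/mol above the minimum at the reactant end of the path, in electronic energy at ωB97M-V/def2-TZVP//B3LYP-D3(BJ)/def2-SVP in the gas phase. The path has a single stage.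

Where does the transition state lie? 43% of the stretch of the path in which the bonds change lies before the transition state. What do the bond orders say of that place? Early or late is judged here by the bond orders: on average the two forming and breaking bonds have come 46% of their way at the transition state (early under 40%, late over 60%), which makes it central; the place on the way, in per cent of the stretch, is a second measure. And what do N9-C3 and O7-C6 measure at the saddle point itself? 43% into the stretch of the path in which the bonds change, the electronic energy at B3LYP-D3(BJ)/def2-SVP in the gas phase stands at 33.0 kcal/mol above the minimum at the reactant end of the path; N9-C3 is 2.18 Å long (bond order 0.32), O7-C6 is 2.00 Å long (0.36).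

On the descent, how long are N9-C3 and O7-C6? 96% into that stretch the energy stands at 6.8 kcal/mol; N9-C3 is 1.53 Å long (bond order 0.91), O7-C6 is 2.47 Å long (0.03). From the point at 96% of that stretch the energy has 25.3 kcal/mol yet to fall to the minimum at the product end of the path. The step has a -18.5 kcal/mol reaction energy between the minima at the two ends of the path, in electronic energy at B3LYP-D3(BJ)/def2-SVP in the gas phase.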